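`C/[N:7]=[CH:2]/[O:5][C:1](=O)c1ccc(F)cc1`

N7 carries a methyl group and stands in a double bond to C2, a carbon bearing one hydrogen. C2 also holds O5, and O5 is joined to C1, the carbonyl carbon of an aroyl group whose benzene ring has a fluorine opposite the carbonyl. The atoms N7, C2, O5 and C1 thus form an open chain. The step is drawn as `C/[N:7]=[CH:2]/[O:5][C:1](=O)c1ccc(F)cc1>>C[N:7]([CH:2]=[O:5])[C:1](=O)c1ccc(F)cc1`. The step drawn here, read from left to right, is a Mumm rearrangement. Reading the two sides against each other, N7-C1 forms and O5-C1 breaks, so the aroyl group moves from oxygen to nitrogen. C2-O5 rises to a double bond and C2-N7 drops to a single bond, which leaves C2 as a formyl carbon on N7. In the product N7 carries the methyl, formyl and aroyl groups.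

How high is the saddle point between the two sides? How far does that number move from one kind of energy to the next? And where does the path end?

For the numbers that follow, the level is ωB97M-V/def2-TZVP//B3LYP-D3(BJ)/def2-SVP in the gas phase and the energies are given in electronic energy, unless something else is named; a barrier is counted from the reactant at its lowest located minimum. On this footing the saddle point carries a 24.7 kcal/mol barrier in electronic energy above the reactant at its lowest located minimum at ωB97M-V/def2-TZVP//B3LYP-D3(BJ)/def2-SVP in the gas phase. With zero-point energy included, the step has a 23.9 kcal/mol barrier in electronic energy with zero-point energy above the reactant at its lowest located minimum at ωB97M-V/def2-TZVP//B3LYP-D3(BJ)/def2-SVP in the gas phase. Seen as a shift, going from electronic energy to electronic energy with zero-point energy at B3LYP-D3(BJ)/def2-SVP in the gas phase moves the barrier, counted from the reactant at its lowest located minimum, by 0.8 kcal/mol, which counts as about the same. The next kind of energy is enthalpy, and here the step has a 23.6 kcal/mol barrier in enthalpy above the reactant at its lowest located minimum at ωB97M-V/def2-TZVP//B3LYP-D3(BJ)/def2-SVP in the gas phase. As a shift, going from electronic energy to enthalpy at B3LYP-D3(BJ)/def2-SVP in the gas phase lowers the barrier, counted from the reactant at its lowest located minimum, by 1.1 kcal/mol.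

The free energy of activation is the gap in Gibbs energy between the transition state and the reactant, the enthalpy of activation minus the temperature times the entropy of activation.

The harmonic treatment gives the step a 24.4 kcal/mol barrier in free energy (harmonic, 1 atm) above the reactant at its lowest located minimum at ωB97M-V/def2-TZVP//B3LYP-D3(BJ)/def2-SVP in the gas phase. Seen as a shift, going from electronic energy to free energy (harmonic, 1 atm) at B3LYP-D3(BJ)/def2-SVP in the gas phase moves the barrier, counted from the reactant at its lowest located minimum, by 0.3 kcal/mol, which counts as about the same. The treatment of low modes after Grimme gives a 24.3 kcal/mol barrier in free energy (low modes after Grimme, 1 atm) above the reactant at its lowest located minimum at ωB97M-V/def2-TZVP//B3LYP-D3(BJ)/def2-SVP in the gas phase. The standard state is the remaining choice. The harmonic treatment then has a 24.4 kcal/mol barrier in free energy (harmonic, 1 M) above the reactant at its lowest located minimum at ωB97M-V/def2-TZVP//B3LYP-D3(BJ)/def2-SVP in the gas phase. The treatment after Grimme has a 24.3 kcal/mol barrier in free energy (low modes after Grimme, 1 M) above the reactant at its lowest located minimum at ωB97M-V/def2-TZVP//B3LYP-D3(BJ)/def2-SVP in the gas phase.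

The path ends at the product. The step has a -15.2 kcal/mol reaction energy in electronic energy between the minima at the two ends of the path at ωB97M-V/def2-TZVP//B3LYP-D3(BJ)/def2-SVP in the gas phase. The path shows a -17.2 kcal/mol reaction energy in electronic energy between the minima at the two ends of the path at B3LYP-D3(BJ)/def2-SVP in the gas phase.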